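`CC[O:4][C@:7]1(CN(C)C(C)=O)[N:2]=[N:3]1`

Two groups sit on the reacting carbon C7 in the step `CC[O:4][C@:7]1(CN(C)C(C)=O)[N:2]=[N:3]1>>CC[O:4][C:7]CN(C)C(C)=O.[N:2]#[N:3]`: an ethoxy group, bound through its oxygen O4, and a methylene group that leads on to an amide nitrogen. As drawn, from left to right, this step is a loss of dinitrogen from a diazirine to a carbene. The reactant `CC[O:4][C:7]1(CN(C)C(C)=O)[N:2]=[N:3]1` contains a three-membered ring of one carbon and two nitrogen atoms. In this ring C7 carries single bonds to N2 and N3, and a double bond links N2 to N3. With O4 and the methylene carbon, C7 has four neighbours and bears no hydrogen. The amide nitrogen of the side chain carries a methyl group and an acetyl group, and it stands one carbon away from C7. The product side holds two separate molecules. One is the carbene `CC[O:4][C:7]CN(C)C(C)=O`, in which C7 has two neighbours, O4 and the methylene carbon. The other is dinitrogen, `[N:2]#[N:3]`, made of N2 and N3 alone. Two bonds break, C7-N2 and C7-N3, and the ring is gone. No bond between a new pair of atoms appears on the product side. N2-N3 rises from a double bond to a triple bond. All energies are electronic energies in the gas phase; reaction energies are differences between the separate, relaxed molecules of the two sides; only the level of the energy changes: the geometries are those of B3LYP-D3(BJ)/def2-SVP. From B3LYP-D3(BJ)/def2-SVP to B3LYP-D3(BJ)/def2-TZVP this step's reaction energy goes from 5.9 kcal/mol to -2.3 kcal/mol; the shift is -8.2 kcal/mol; so the reaction energy changes sign with the level. For this class (107 counted steps), shifts run from -8.5 kcal/mol to -7.2 kcal/mol in eight cases of ten, with a median of -7.9 kcal/mol; this step, one of those counted, lies inside that span. As to a further step of the class, its reaction energy at B3LYP-D3(BJ)/def2-SVP less 7.9 kcal/mol stands for the one at B3LYP-D3(BJ)/def2-TZVP, give or take 0.7 kcal/mol, that span's farthest reach from its median; such a margin covers the move from one level to the other and says nothing of the error left at the second. Applied to this step, the rule turns 5.9 kcal/mol into -2.0 kcal/mol (less 7.9 kcal/mol), where B3LYP-D3(BJ)/def2-TZVP gives -2.3 kcal/mol, 0.3 kcal/mol away, inside the margin.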